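How can one saddle point have several barriers, and which of them should I quote?

Let us work through a concrete step, starting from the drawing: `Fc1ccccc1-c1ccc[n:6][c:1]1[N:8]=[N+:9]=[N-:4]>>Fc1ccccc1-c1ccc[n:6]2[n:4][n:9][n:8][c:1]12`. The molecule on the left has a six-membered ring with one nitrogen in it, and that ring carries a phenyl ring bearing fluorine. C1 carries the azide chain, which runs N8, N9, N4. C1 is also bonded to the ring nitrogen N6 and to the ring carbon that bears the phenyl group. So the chain sits right beside a ring nitrogen. In the chain, N9 has a formal positive charge and N4 a formal negative charge. On the right, N6-N4 is a new bond. The molecule drawn there has a five-membered ring fused to the six-membered ring.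

The step drawn here, read from left to right, is an azide-tetrazole ring closure.

Two questions are open. How high is the saddle point between these two structures? And how does that figure respond when the geometries stay as they are and only the method for the energy is exchanged?

We need a convention before any number: the level is ωB97M-V/def2-TZVP//B3LYP-D3(BJ)/def2-SVP in the gas phase and the energies are given in electronic energy, unless something else is named; a barrier is counted from the reactant at its lowest located minimum. The climb to the saddle point comes out as a barrier of 19.7 kcal/mol in electronic energy above the reactant at its lowest located minimum at ωB97M-V/def2-TZVP//B3LYP-D3(BJ)/def2-SVP in the gas phase.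

Now keep the structures fixed and ask what each level of theory makes of them. The barrier in electronic energy above the reactant at its lowest located minimum in the gas phase, always with the saddle point and the minima on both sides as optimised at B3LYP-D3(BJ)/def2-SVP, comes to 19.4 kcal/mol at B3LYP-D3(BJ)/def2-SVP, 16.9 kcal/mol at B3LYP-D3(BJ)/6-31G(d), 20.4 kcal/mol at M06-2X/6-31G(d), 19.8 kcal/mol at PBE0-D3(BJ)/def2-SVP and 19.7 kcal/mol at ωB97M-V/def2-TZVP.

This is your answer in its plainest form: one saddle point, one geometry, and a separate figure for each level, which is the reason a barrier needs its level named beside it. Each figure can also be read as a shift from the level that supplied the geometries. Set against B3LYP-D3(BJ)/def2-SVP, B3LYP-D3(BJ)/6-31G(d)//B3LYP-D3(BJ)/def2-SVP lowers the barrier, counted from the reactant at its lowest located minimum, by 2.5 kcal/mol, both in electronic energy in the gas phase. Next in line, set against B3LYP-D3(BJ)/def2-SVP, M06-2X/6-31G(d)//B3LYP-D3(BJ)/def2-SVP moves the barrier, counted from the reactant at its lowest located minimum, by 1.0 kcal/mol, which counts as about the same, both in electronic energy in the gas phase. And for the third comparison, set against B3LYP-D3(BJ)/def2-SVP, PBE0-D3(BJ)/def2-SVP//B3LYP-D3(BJ)/def2-SVP moves the barrier, counted from the reactant at its lowest located minimum, by 0.4 kcal/mol, which counts as about the same, both in electronic energy in the gas phase.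

Where does the step lead once the ring has closed?

The step has a -1.3 kcal/mol reaction energy in electronic energy between the minima at the two ends of the path at B3LYP-D3(BJ)/def2-SVP in the gas phase. The path shows a -5.7 kcal/mol reaction energy in electronic energy between the minima at the two ends of the path at ωB97M-V/def2-TZVP//B3LYP-D3(BJ)/def2-SVP in the gas phase.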